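The question is how high the barrier of the step `CC[C:5](CC#N)([CH2:1]C)[S@:6](C)=[O:7]>>CC/[C:5](CC#N)=[CH:1]\C.C[S:6][OH:7]` is, how far its changing bonds have come at the transition state, and what that transition state looks like.

The forecaster pictured O7 reaching back to pluck H1 from C1 in one concerted event with no intermediate while C5-S6 let go. As drawn, from left to right, this step is a sulfoxide syn elimination.

The drawing gives the starting material for any reasoning. C5 carries S6, a cyanomethyl group and two ethyl groups, and C1 is the methylene carbon of one of those ethyl groups. S6 bears a methyl group and O7. Across the arrow H1-O7 forms, H1-C1 breaks, C5-S6 breaks, S6-O7 drops to a single bond and C1-C5 rises to a double bond.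

The forecaster reasoned that the sulfoxide oxygen was only a weak base. It reasoned that the barrier would be set by how far C5-S6 must stretch before the new double bond and H1-O7 paid for it. The forecaster judged C5-S6 to be already weakened at this fully substituted carbon. It expected the trisubstituted alkene to stabilize the developing double bond at the transition state. The cyano group should act as a mild inductive acceptor that would neither help nor hinder. These features should bring the barrier below that of a plain primary alkyl sulfoxide.

The forecaster expected stretching C5-S6 to be the main cost of the climb because it judged that bond long and soft. It expected that bond to be clearly on its way to breaking at the transition state. H1 should stand roughly midway in its transfer from C1 to O7. The forecaster concluded that breaking and making would be evenly advanced and the transition state central.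

Now to the calculation, taking the questions in turn. What kind of path joins the two ends? The path runs in one stage, and its saddle point has a single imaginary frequency of 895i cm-1. Which bonds carry that motion? Of the stretching of the three forming and breaking bonds in the imaginary mode, H1-O7 makes up 55%. Of the stretching of the three forming and breaking bonds in the imaginary mode, H1-C1 makes up 45%. The third bond has its own entry in that motion: of the stretching of the three forming and breaking bonds in the imaginary mode, C5-S6 makes up 1%.

Now the distances, bond by bond. Start with the bond that H1 leaves, where the path opens with an H1-C1 distance of 1.10 Å at the reactant end of the path and the optimised structure has an H1-C1 distance of 1.30 Å at the transition state. The forecast of 1.40 Å for H1-C1 was 0.10 Å too long, which counts as a hit. For the new bond to H1 the optimised structure has an H1-O7 distance of 1.31 Å, and the path closes with an H1-O7 distance of 0.98 Å at the product end of the path. The carbon-sulfur bond comes next, with a C5-S6 distance of 1.91 Å at the reactant end of the path and a C5-S6 distance of 2.52 Å at the transition state. The forecast of 2.35 Å for C5-S6 was 0.17 Å too short. The four atoms at the heart of the motion make an angle H1-C1-C5-S6 of -2° at the transition state.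

How far have the bonds come in electronic terms? The charges are IAO charges and the bond orders are of Wiberg's kind, in the IAO basis, at B3LYP-D3(BJ)/def2-SVP. The saddle point shows an H1-O7 bond order of 0.38 at the transition state, an H1-C1 bond order of 0.50 and a C5-S6 bond order of 0.35. The bond order of H1-C1 at the transition state, 0.50, is larger than that of C5-S6, 0.35. The bond between the two alkene carbons carries a C1-C5 bond order of 1.32 at the transition state.

What do the charges on the reacting atoms do? S6 has a charge of 1.00 e on S6 at the reactant end of the path and a charge of 0.60 e on S6 at the transition state. Its neighbour O7 has a charge of -0.87 e on O7 at the reactant end of the path and a charge of -0.70 e on O7 at the transition state. The migrating H1 has a charge of 0.11 e on H1 at the reactant end of the path and a charge of 0.23 e on H1 at the transition state. C5, the carbon that parts from S6, has a charge of -0.07 e on C5 at the reactant end of the path and a charge of 0.06 e on C5 at the transition state.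

Where along each change does the saddle point stand? H1-O7 stands at 46% of its change in bond order. H1-C1 stands at 49% of its change in bond order. C5-S6 stands at 56% of its change in bond order. H1-C1 and H1-O7 are about equally far along at the transition state. On average the three forming and breaking bonds stand at 50% of their change in bond order at the transition state, and the structure has a synchronicity of 0.94 at the transition state. The blind forecast that the transition state would be central holds: this is a central transition state.

That leaves the energies. Unless the sentence names something else, read every energy as free energy (harmonic, 1 atm) at ωB97M-V/def2-TZVP on geometries from B3LYP-D3(BJ)/def2-SVP in the gas phase and every barrier as measured from the reactant at its lowest located minimum. The overall step has a reaction energy that comes to -2.4 kcal/mol between the separate, relaxed molecules of the two sides, in free energy (harmonic, 1 atm) at ωB97M-V/def2-TZVP//B3LYP-D3(BJ)/def2-SVP in the gas phase. What does a continuum medium do to the climb? Going from the gas phase to the SMD (solvation model based on density) continuum model of acetonitrile at B3LYP-D3(BJ)/def2-SVP, in electronic energy, moves the barrier, counted from the reactant at its lowest located minimum, by 0.1 kcal/mol: the two values count as about the same. For the second medium, going from the gas phase to the SMD (solvation model based on density) continuum model of toluene at B3LYP-D3(BJ)/def2-SVP, in electronic energy, moves the barrier, counted from the reactant at its lowest located minimum, by 0.3 kcal/mol: the two values count as about the same.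

How high, then, is the barrier itself? With the saddle point and the minima on both sides kept as optimised at B3LYP-D3(BJ)/def2-SVP, the barrier in free energy (harmonic, 1 atm) above the reactant at its lowest located minimum in the gas phase comes to 17.3 kcal/mol at B3LYP-D3(BJ)/def2-SVP, 18.9 kcal/mol at B3LYP/6-31G(d), 19.7 kcal/mol at PBE0-D3(BJ)/def2-SVP, 22.6 kcal/mol at ωB97X-D/def2-SVP and 29.4 kcal/mol at ωB97M-V/def2-TZVP. The blind forecast of 27.0 kcal/mol for the barrier in free energy (harmonic, 1 atm) above the reactant at its lowest located minimum at ωB97M-V/def2-TZVP//B3LYP-D3(BJ)/def2-SVP in the gas phase was 2.4 kcal/mol too low.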